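`CO[C:4]1=[C:6](c2ccccn2)[CH2:9][S:1](=O)(=O)[CH2:8]1>>CO[C:4]([C:6](c1ccccn1)=[CH2:9])=[CH2:8].O=[S:1]=O`

`CO[C:4]1=[C:6](F)[CH2:9][S:1](=O)(=O)[CH2:8]1>>CO[C:4]([C:6](F)=[CH2:9])=[CH2:8].O=[S:1]=O`

Read from left to right, both reactions drawn here are of one class: each is a cheletropic loss of sulfur dioxide from a 3-sulfolene to a diene.

The single change between the two structures is the group on C6: the 2-pyridyl member carries a 2-pyridyl ring there, and the fluoro member carries a fluorine atom. Each reactant is a five-membered ring of four carbon atoms and one sulfur atom, running S1, C9, C6, C4, C8 and back to S1. S1 bears two oxygen atoms and is bonded to the methylene carbons C9 and C8. The ring's double bond joins C4 and C6, and C4 bears a methoxy group. In both members, C9-S1 and C8-S1 break, and S1 departs with its two oxygen atoms as sulfur dioxide. The bonds within the carbon chain are redrawn: C9-C6 rises to a double bond, C4-C8 rises to a double bond, and C6-C4 drops to a single bond. The varied group therefore sits next to a reacting carbon: C6 is directly bonded to C9, which loses its bond to S1, while C6 itself has a bond to neither oxygen nor sulfur. C6 is also the shared atom of C9-C6 and C6-C4. The organic product of each member is an open diene with methylene ends at C9 and C8, the methoxy group on C4 and the varied group on C6.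

Either member's barrier starts from the reactant at its lowest located minimum; a gap is called only where it is larger than 1.0 kcal/mol; one set of geometries, from B3LYP-D3(BJ)/def2-SVP, serves both levels; the numbers compared are electronic energies in the gas phase.

The 2-pyridyl member comes to a barrier of 20.8 kcal/mol at B3LYP-D3(BJ)/def2-SVP, the fluoro member to one of 19.5 kcal/mol; between the two lies a gap of 1.3 kcal/mol, the fluoro member being the lower.

The 2-pyridyl member's barrier stands at 34.2 kcal/mol and the fluoro member's at 32.4 kcal/mol at ωB97M-V/def2-TZVP; the fluoro member's is the lower by 1.8 kcal/mol.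

Set against B3LYP-D3(BJ)/def2-SVP, ωB97M-V/def2-TZVP moves the 2-pyridyl member's barrier by +13.4 kcal/mol and the fluoro member's by +12.9 kcal/mol; the fluoro member's barrier less the 2-pyridyl member's makes a gap of -1.3 kcal/mol before the change and of -1.8 kcal/mol after, a move of 0.5 kcal/mol.

Across 397 counted pairs of 293 reactions in this class, the median size of a barrier's move is 13.9 kcal/mol, that of a gap's move 0.6 kcal/mol; 1.1 kcal/mol or less holds for eight of ten gaps; where the gap is called at B3LYP-D3(BJ)/def2-SVP, in 225 pairs, the order holds at ωB97M-V/def2-TZVP in 188, turns in none and is too close to call in 37; this pair is among those counted.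

Turning to a further pair of the class, the gap at B3LYP-D3(BJ)/def2-SVP stands for the gap at ωB97M-V/def2-TZVP, give or take 1.1 kcal/mol in eight cases of ten; against a gap's 0.6 kcal/mol, a barrier's own median move is 13.9 kcal/mol: twice as much or more; the 1.1 kcal/mol comes from the spread of the gaps' moves and holds nothing of the error of either level.

This pair's own move of the gap, 0.5 kcal/mol, lies within the 1.1 kcal/mol of eight in ten; the order of the two holds, with the fluoro member the lower at B3LYP-D3(BJ)/def2-SVP as at ωB97M-V/def2-TZVP.

How often such an estimate holds was counted on some computed cases of the class; for further cases it may hold less often.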